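The forecaster had the drawn structures and the list of bonds that change; every number of the calculation was hidden from it. The step as drawn is `CC(C)(C)O[C@@:6](Oc1ccccc1)([N@H+:9]1Cc2ccc(Cc3nnn[nH]3)cc2C[C@H]1C(=O)O)[O-:5].[nH:3]1[c:11](=[O:10])cccc1>>[OH:5][C@@:6]([N:9]1Cc2c(cc(cc2)Cc2nnn[nH]2)C[C@H]1C(=O)O)(Oc1ccccc1)OC(C)(C)C.c1ccc[c:11]([OH:10])[n:3]1`. On the left stand the substrate and the pyridone. In the substrate C6 bears O5 with its negative charge, N9 with its positive charge and H9, a tert-butoxy group and a phenoxy group. The substrate also holds a six-membered nitrogen ring fused to a benzene ring, with a carboxylic acid group and a tetrazole ring on a methylene link. In the pyridone N3 carries H3, and C11 carries O10. Between the two sides, O5-H3 and H9-O10 form, while N9-H9 and N3-H3 break. H3 and H9 are the two atoms that change partners. On the right O5 carries the former H3, O10 carries the former H9, and N9 is a neutral amine nitrogen. The step is a proton relay by way of 2-pyridone which converts a zwitterionic tetrahedral adduct into the neutral one.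

From these structures the forecaster reasoned that the charge-separated substrate would be very high in energy in the gas phase. It reasoned that neutralising both charges would release much energy, and that the transition state should come early. The forecaster judged the reactant to be a shallow minimum; it reasoned from that to a figure for the barrier. The forecaster assumed that the energy maximum would mainly reflect the transfer of H9 from N9 to O10. The forecaster expected H9 to sit close to N9 at the saddle. The N9-H9 bond should be moderately stretched, and the forming H9-O10 bond should be long.

Turning to the calculation, gas-phase free energy (Grimme's treatment of low modes, 298 K, 1 atm) is meant, measured from the starting minimum; at the reactant end the molecules form one complex. The neural network potential OrbMol v2 yielded both energies and geometries. The height of the step comes up first. The step has a 3.3 kcal/mol barrier. The blind forecast of 3.0 kcal/mol for the barrier lies 0.3 kcal/mol under the calculated value. The barrier starts from a single conformer and arrangement of the partners, and a lower one may exist.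

The four bonds to the two protons come next. GFN2-xTB provided the Wiberg bond orders. Around H3 the computation returns N3-H3 with a bond order of 0.42 at the saddle point and O5-H3 with a bond order of 0.45. Around H9 stand N9-H9 with a bond order of 0.52 and H9-O10 with a bond order of 0.36. The carbon-oxygen bonds on the two oxygens show C6-O5 with a bond order of 1.14 and O10-C11 with a bond order of 1.32.

Lengths give a second view of H3, with an N3-H3 separation of 1.04 Å at the reactant end of the path beside N3-H3 measuring 1.29 Å in the transition state. The other bond to H3 shows O5-H3 measuring 1.19 Å in the transition structure and O5-H3 measuring 0.99 Å at the path's product end.

The discussion now turns to the lengths at H9. Around N9 the calculation reports N9-H9 measuring 1.05 Å at the reactant end of the path beside N9-H9 of length 1.22 Å in the transition state. The forecast of 1.17 Å for N9-H9 is 0.05 Å shorter than the calculated value. At O10 the optimised product has H9-O10 at 0.99 Å at the end of the path, and next to it stands H9-O10 measuring 1.29 Å at the transition state. The forecast of 1.38 Å for H9-O10 is 0.09 Å longer than the calculated value. The potential approximates ωB97M-V in def2-TZVPD. To match DFT on steps of this kind, the energy of the saddle point was lowered by three tenths of a kcal/mol.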